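When I read a drawing, I look at the atoms that do the work, so take `CC(C)C[S@H+:5][SiH2-:6]>>CC(C)C[S:5][SiH3:6]` and see what sits on them. S5 carries a positive formal charge and three bonds: one to the methylene end of the isobutyl group, one to Si6 and one to H5. Si6 carries a negative formal charge, and its other two neighbours are hydrogens. The branch of the isobutyl group stands one carbon away from S5. In the product both formal charges are gone, S5 has two bonds, and Si6 holds three hydrogens.

As drawn, from left to right, this step is a shift of a hydrogen from sulfur to silicon in the Lewis adduct of a silylene with a single thiol molecule, the second half of the insertion into the S-H bond, computed in the gas phase.

As drawn, one bond forms and one breaks: Si6-H5 forms and S5-H5 breaks. The hydrogen H5 has to cross from one neighbouring atom to the other. That leaves several things to ask. How long are the two bonds to H5 at the saddle point? How far has each one come? What happens to the drawn charges on the way? How high is the climb, and where does the step end?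

The hydrogen starts out on S5, with an S5-H5 distance of 1.35 Å at the reactant end of the path. The optimised saddle structure has Si6-H5 at 1.66 Å and S5-H5 at 1.61 Å at the transition state. Beyond it, the new bond settles at an Si6-H5 distance of 1.49 Å at the product end of the path. What motion carries the hydrogen across? The saddle structure has a single imaginary frequency of 859i cm-1, and S5-H5 makes up 65% of the stretching of the two forming and breaking bonds in the imaginary mode.

Now for the bonds themselves and the charges: by bond order is meant the Wiberg bond order in the IAO basis, by charge the IAO charge, at B3LYP-D3(BJ)/def2-SVP. The saddle structure carries a bond order of 0.53 for Si6-H5 at the transition state and a bond order of 0.45 for S5-H5. Set against the full change from end to end, Si6-H5 stands at 57% of its change in bond order, and S5-H5 stands at 56% of its change in bond order. At the transition state, Si6-H5 and S5-H5 are about equally far along. Where does that put the saddle point between reactant and product? The saddle point is central, and along the path the bonds change in one stage.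

The drawing puts plus on S5 and minus on Si6, so what has become of that by the saddle point? S5 holds a charge of 0.21 e on S5 at the reactant end of the path, then a charge of -0.04 e on S5 at the transition state. Si6 holds a charge of -0.08 e on Si6 at the reactant end of the path, then a charge of 0.17 e on Si6 at the transition state. The travelling atom H5 holds a charge of 0.10 e on H5 at the reactant end of the path, then a charge of 0.06 e on H5 at the transition state.

That leaves the energy, which is what a synthetic chemist asks about in the end. Here the level is ωB97M-V/def2-TZVP//B3LYP-D3(BJ)/def2-SVP in the gas phase, energies are told in electronic energy and a barrier is measured from the minimum at the reactant end of the path, save where something else is named. In the calculation, the climb to the saddle point comes out as an 18.6 kcal/mol barrier at ωB97M-V/def2-TZVP//B3LYP-D3(BJ)/def2-SVP in the gas phase, in electronic energy, above the minimum at the reactant end of the path. The step closes with a -44.9 kcal/mol reaction energy at ωB97M-V/def2-TZVP//B3LYP-D3(BJ)/def2-SVP in the gas phase, in electronic energy, between the minima at the two ends of the path.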